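The forecaster thought first of a fragmentation that goes through a ring of four atoms. Writing the case down so I can redo it later without the numbers in front of me.

What the drawing shows: the reactant is `C[N:2]([O:8][CH:9]=O)[NH2:4]`. N2 carries a methyl group, the amino nitrogen N4 and the oxygen O8, and O8 carries the formyl carbon C9. The products are `C[N:2]=[O:8]` and `O=[CH:9][NH2:4]`. Between the two drawings N4-C9 forms, C9-O8 breaks and N2-N4 breaks, and N2-O8 rises to a double bond. N2, N4, C9 and O8 are the four reacting atoms, so they make up the ring at the saddle point.

The forecaster reasoned that the lone pair on the amino nitrogen could reach the formyl carbon while the two old bonds give. It reasoned that squeezing four atoms into a ring and breaking two sigma bonds at once should keep the barrier up. Against that, the forecaster held that attack of an amino group on an acyl carbon should be intrinsically easy. The forecaster also judged that a nitrogen-nitrogen bond next to an oxygen substituent should already be weak. Weighing these, it expected a moderate barrier and not a very high one. For the geometry, the forecaster expected the new bond to be ahead of the two breaking bonds, which should be only moderately stretched beyond their ordinary ester and hydrazine lengths. The overall look of the transition state was expected to be balanced between the two sides, that is, central.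

Now the calculated geometry. The saddle point shows N4-C9 at 1.56 Å and C9-O8 at 2.04 Å and N2-N4 at 1.61 Å at the transition state.

How far has each bond come? A note on definitions: bond orders are Wiberg bond orders in the IAO basis and charges are IAO charges, at B3LYP-D3(BJ)/def2-SVP on the data set's geometries. The calculation gives a bond order of 0.79 for N4-C9 at the transition state, a bond order of 0.29 for C9-O8 and a bond order of 0.77 for N2-N4. The bond inside the nitroso fragment comes out with a bond order of 1.16 for N2-O8. As shares of the change: N4-C9 stands at 63% of its change in bond order, C9-O8 stands at 74% of its change in bond order, and N2-N4 stands at 28% of its change in bond order. By this measure C9-O8 is ahead of N4-C9, so the guess that the new bond would lead both breaking bonds does not hold. For the two breaking bonds side by side: at the transition state, C9-O8 is further along than N2-N4. For the new bond against the nitrogen-nitrogen bond: N4-C9 is further along than N2-N4 at the transition state. Over the set, the three forming and breaking bonds have made 55% of their change in bond order on average at the transition state.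

The charges around the ring, for the record in my notes: the calculation gives C9 with a charge of 0.35 e and O8 with a charge of -0.54 e, next to N2 with a charge of 0.04 e and N4 with a charge of -0.26 e.

Next the energies, with the convention up front: the level is B3LYP-D3/TZVP in the gas phase and the energies are given in electronic energy, unless something else is named; a barrier is counted from the reactant as the data set optimised it on its own. The energies are the RGD1 data set's own, at B3LYP-D3/TZVP; the set assigned the saddle point to this reaction with a trained classifier and reports no path followed from it at a DFT level; bond orders and charges are ours, at B3LYP-D3(BJ)/def2-SVP on the data set's geometries. The calculation gives a 46.7 kcal/mol barrier in electronic energy at B3LYP-D3/TZVP in the gas phase (above the reactant as the data set optimised it on its own). Between the two sides it gives a reaction energy of -1.8 kcal/mol in electronic energy at B3LYP-D3/TZVP in the gas phase (between the molecules of the two sides, each as the data set optimised it on its own). For the back reaction it gives a 48.5 kcal/mol reverse barrier in electronic energy at B3LYP-D3/TZVP in the gas phase (above the separate products, each as the data set optimised it on its own).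

The verdicts, item by item. On the height: the blind forecast of 34.0 kcal/mol for the barrier in electronic energy at B3LYP-D3/TZVP in the gas phase (above the reactant as the data set optimised it on its own) came out 12.7 kcal/mol too low. On the carbon-oxygen distance: the blind forecast of 1.75 Å for C9-O8 at the transition state came out 0.29 Å too short. On the nitrogen-nitrogen distance: the forecast of 1.70 Å for N2-N4 came out 0.09 Å too long, which counts as a hit. On the look of the saddle point: the blind forecast that the transition state would be central holds: the transition state is central.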